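`CC(=O)[N:5]([NH2:1])[CH:4](C)[C:2](=O)O`

On N5 sit an acetyl group and the amino nitrogen N1, and next to N5 stands C4, which carries a methyl group, one hydrogen and the carboxyl carbon C2, as drawn in `CC(=O)[N:5]([NH2:1])[CH:4](C)[C:2](=O)O>>[H]/[N:1]=[N+:5](/C(C)=O)[CH-:4]C.O=[CH:2]O`. The steps classed with this one are steps that start from one molecule, taken from a public data set and computed anew; they share one pattern of bonds with it: a carbon-hydrogen bond forms, a carbon-carbon bond breaks, a hydrogen-nitrogen bond breaks and a nitrogen-nitrogen single bond becomes a double bond. For the class it counts which bonds change and which of them share an atom, nothing else in the molecule; no member has more than 10 non-hydrogen atoms.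

The reactant is a carboxylic acid with its alpha carbon, C4, bonded to N5. N5 is the nitrogen of an amide through the acetyl group, and it is also one end of a nitrogen-nitrogen single bond. The other end of that bond, N1, is an amino nitrogen with two hydrogens, one of them H1. C2 bears a carbonyl oxygen and a hydroxyl group. H1 and C2 stand at opposite ends of a chain: H1 is bonded to N1, N1 to N5, N5 to C4 and C4 to C2. Two bonds break in this step: C4-C2, which detaches the carboxyl carbon, and N1-H1, which removes one hydrogen from the amino group. One bond forms, C2-H1, so H1 passes from nitrogen to carbon and one molecule becomes two. C2 now bears the former H1 in place of C4, and the fragment is formic acid, `O=CO`. The other product, `[H]/[N:1]=[N+:5](\[CH-:4]C)C(C)=O`, is new in its nitrogen-nitrogen double bond. In it N1 bears one hydrogen, N5 a formal positive charge, and C4 a formal negative charge beside its hydrogen and methyl group.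

Geometries from B3LYP-D3(BJ)/def2-SVP; on them electronic energies in the gas phase, barriers from the minimum at the reactant end of the path. From B3LYP-D3(BJ)/def2-SVP to ωB97M-V/def2-TZVP this step's barrier goes from 68.5 kcal/mol to 74.0 kcal/mol: by +5.5 kcal/mol. Its class, 57 steps computed alike, has a median of +7.3 kcal/mol for that change, with eight of ten from +5.9 kcal/mol to +8.8 kcal/mol: this step lies under the lower end of that span. Add the class's median to a barrier at B3LYP-D3(BJ)/def2-SVP: in eight of ten or more of these steps the sum lay within 1.5 kcal/mol of the barrier at ωB97M-V/def2-TZVP; on a next step of the class allow for as much. With nothing added this step's barriers at B3LYP-D3(BJ)/def2-SVP and at ωB97M-V/def2-TZVP lie 5.5 kcal/mol apart; once the median is added the distance is 1.8 kcal/mol (the sum: 75.8 kcal/mol): outside the allowance. The 57 steps counted include this step.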